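`Fc1cc(F)cc([C:7]2(c3cc(F)cc(F)c3)[N:5]=[N:2][CH2:8][S:9]2)c1`

Start with C7, everyone: it carries two phenyl rings, each with two fluorine atoms, and it is bonded to S9 and to N5. Now walk around the ring. N5 is double-bonded to N2, N2 is bonded to the methylene carbon C8, and C8 is bonded to S9, which closes a ring of five atoms. You have nitrogen on both C7 and C8, and sulfur on both as well.

Here is the step as drawn: `Fc1cc(F)cc([C:7]2(c3cc(F)cc(F)c3)[N:5]=[N:2][CH2:8][S:9]2)c1>>Fc1cc(F)cc([C-:7](c2cc(F)cc(F)c2)[S+:9]=[CH2:8])c1.[N:5]#[N:2]`. What has to give way? C8-N2 breaks and N5-C7 breaks, and N2 and N5 leave as dinitrogen, with N2-N5 rising to a triple bond. What stays behind? C8-S9 rises to a double bond, and you can read a formal positive charge on S9 and a formal negative charge on C7. As drawn, from left to right, this step is a loss of dinitrogen from a 2,5-dihydro-1,3,4-thiadiazole to a reactive thiocarbonyl ylide, which goes on to a thiirane in the Barton-Kellogg olefination.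

The saddle point and the minima on both sides were optimised at B3LYP-D3(BJ)/def2-SVP, and each other level you meet today is a single point on those geometries. So you have two questions to carry along. How high is the barrier at each level? And on which side of zero does the reaction energy fall at each level?

Unless something else is named, an energy here is an electronic energy at B3LYP-D3(BJ)/def2-SVP in the gas phase, and a barrier is counted from the reactant at its lowest located minimum. At the geometry's own level, the climb comes out as a 19.6 kcal/mol barrier in electronic energy above the reactant at its lowest located minimum at B3LYP-D3(BJ)/def2-SVP in the gas phase. For the step as a whole, you have a 2.3 kcal/mol reaction energy in electronic energy between the separate, relaxed molecules of the two sides at B3LYP-D3(BJ)/def2-SVP in the gas phase.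

Now take a second functional on the same basis set. What do you get for the barrier? You get a 25.3 kcal/mol barrier in electronic energy above the reactant at its lowest located minimum at PBE0-D3(BJ)/def2-SVP//B3LYP-D3(BJ)/def2-SVP in the gas phase. The step as a whole comes to a 9.4 kcal/mol reaction energy in electronic energy between the separate, relaxed molecules of the two sides at PBE0-D3(BJ)/def2-SVP//B3LYP-D3(BJ)/def2-SVP in the gas phase. In electronic energy in the gas phase, the change from B3LYP-D3(BJ)/def2-SVP to PBE0-D3(BJ)/def2-SVP//B3LYP-D3(BJ)/def2-SVP raises the barrier, counted from the reactant at its lowest located minimum, by 5.7 kcal/mol.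

Next comes a new functional with a new basis set. Here you find a 22.4 kcal/mol barrier in electronic energy above the reactant at its lowest located minimum at M06-2X/def2-TZVP//B3LYP-D3(BJ)/def2-SVP in the gas phase. Beside it stands a -4.6 kcal/mol reaction energy in electronic energy between the separate, relaxed molecules of the two sides at M06-2X/def2-TZVP//B3LYP-D3(BJ)/def2-SVP in the gas phase. In electronic energy in the gas phase, the change from B3LYP-D3(BJ)/def2-SVP to M06-2X/def2-TZVP//B3LYP-D3(BJ)/def2-SVP raises the barrier, counted from the reactant at its lowest located minimum, by 2.8 kcal/mol.

One more remains. What does it say about the saddle point? It gives a 26.7 kcal/mol barrier in electronic energy above the reactant at its lowest located minimum at ωB97X-D/6-311+G(d,p)//B3LYP-D3(BJ)/def2-SVP in the gas phase. For the two sides, you have a 5.0 kcal/mol reaction energy in electronic energy between the separate, relaxed molecules of the two sides at ωB97X-D/6-311+G(d,p)//B3LYP-D3(BJ)/def2-SVP in the gas phase. In electronic energy in the gas phase, the change from B3LYP-D3(BJ)/def2-SVP to ωB97X-D/6-311+G(d,p)//B3LYP-D3(BJ)/def2-SVP raises the barrier, counted from the reactant at its lowest located minimum, by 7.1 kcal/mol.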